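At the reactant end of the path every bond stands as drawn, and the reaction reads `C/[N+:8]([CH2-:6])=[CH:4]\[C:3](C)=O.c1coc(C[C:2]#[CH:5])n1>>C[N:8]1[CH2:6][CH:5]=[C:2](Cc2ncco2)[C@@H:4]1[C:3](C)=O`. In the left-hand molecule C4 carries a hydrogen and an acetyl group, bound through its carbonyl carbon C3, and C4 is doubly bonded to N8. N8 also carries a methyl group and the methylene end C6. The second molecule is a terminal alkyne: C5 carries a hydrogen, and C2 carries a methylene group joined to a five-membered ring that holds one oxygen and one nitrogen.

As drawn, from left to right, this step is a 1,3-dipolar cycloaddition of an azomethine ylide to an alkyne.

Two bonds form, C4-C2 and C6-C5. They join the two outer atoms of the chain C4, N8, C6 to the two alkyne carbons: C4 meets C2, the carbon with the methylene group, and C6 meets C5, the carbon with the hydrogen. C2-C5 is a triple bond on the left and a double bond on the right, and C4-N8 goes from a double bond to a single bond. The product as drawn contains a new five-membered ring with one nitrogen atom in it. In that ring C4 keeps the acetyl group, C2 keeps the methylene group with its own ring, and N8 keeps the methyl group.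

Now the calculation comes in. For all that stands below, energies are given in electronic energy at B3LYP-D3(BJ)/def2-SVP in the gas phase and a barrier is counted from the complex of the two partners, unless something else is named. In the same way, the charges are IAO charges and the bond orders are of Wiberg's kind, in the IAO basis.

Look at the pairs C4 with C2 and C6 with C5: 2% into the stretch of the path in which the bonds change, the electronic energy at B3LYP-D3(BJ)/def2-SVP in the gas phase stands at 4.1 kcal/mol above the complex of the two partners; C4-C2 is 2.80 Å long (bond order 0.06), C6-C5 is 2.63 Å long (0.08).

Where on the path does the transition state lie? The transition state lies at 29% of the stretch of the path in which the bonds change.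

How high does that point stand? The calculation gives a barrier that comes to 8.8 kcal/mol above the complex of the two partners, in electronic energy at B3LYP-D3(BJ)/def2-SVP in the gas phase. Beside it stands a barrier that comes to 10.8 kcal/mol above the complex of the two partners, in electronic energy at ωB97M-V/def2-TZVP//B3LYP-D3(BJ)/def2-SVP in the gas phase.

How far have the two forming bonds come at that point? At the transition state the two forming bonds stand, on average, at 25% of their change in bond order; under 40% counts as early and over 60% as late, so it is early; the per cent of the stretch measures something else, the place on the way. The path has a single stage.

Then C4-C2 and C6-C5 come into view again: 97% into the stretch of the path in which the bonds change, the electronic energy at B3LYP-D3(BJ)/def2-SVP in the gas phase stands at 45.7 kcal/mol below the complex of the two partners; C4-C2 is 1.65 Å long (bond order 0.91), C6-C5 is 1.54 Å long (0.99). The point at 97% of that stretch is not the path's end: its energy stands 13.8 kcal/mol above the minimum at the product end of the path. For the step the calculation has a reaction energy of -59.5 kcal/mol between the minima at the two ends of the path, in electronic energy at B3LYP-D3(BJ)/def2-SVP in the gas phase.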